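Which bonds are made and broken in `COC(=O)c1cn[c:2]([N:8]=[N+:3]=[N-:7])[n:1]c1>>COC(=O)c1cn[c:2]2[n:8][n:3][n:7][n:1]2c1`, and what stands at the reacting atoms on each side? The step drawn here, read from left to right, is an azide-tetrazole ring closure.

The bond to make is N1-N7, and the drawing marks none to break. C2-N8, a single bond on the left, gains double-bond character as a member of the new ring on the right. N3-N7 and N3-N8 are drawn double in the azide and stand as ring bonds in the product.

The reactant is the methyl ester of a pyrimidine: a six-membered ring with two nitrogens, N1 and one unlabelled atom, with C2 bonded to both of them. C2 carries the azide chain through N8, and the chain runs on to N3, with a formal positive charge, and ends at N7, with a formal negative charge. N1 has two ring bonds and no substituent. The ester group sits on the ring carbon three bonds from C2 either way round.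

The product is an isomer of the reactant and is drawn with no formal charges. The new N1-N7 bond closes a five-membered ring of C2, N8, N3, N7 and N1, which shares the atoms C2 and N1 with the six-membered ring. N1 now has three ring bonds, to C2, to N7 and to a ring carbon.

By reaction energy is meant the difference between the reactant and the product, each at its lowest located minimum; the two levels differ in how the energy is computed, not in the structures: the geometries are those of B3LYP-D3(BJ)/def2-SVP; all energies are electronic energies in the gas phase. At M06-2X/def2-TZVP this step's reaction energy is 4.0 kcal/mol; at ωB97M-V/def2-TZVP it is 1.8 kcal/mol, a shift of -2.2 kcal/mol. For this class (401 counted steps), the shift has its median at -2.4 kcal/mol; -2.9 kcal/mol to -2.2 kcal/mol holds eight of ten; this step, one of those counted, lies at the upper end of that span. On a further step of the class, the estimate of the reaction energy at ωB97M-V/def2-TZVP is the value at M06-2X/def2-TZVP less 2.4 kcal/mol, usually to within 0.5 kcal/mol (how far that span reaches from its median); such a margin covers the move from one level to the other and says nothing of the error left at the second. This step by the rule: 4.0 kcal/mol less 2.4 kcal/mol comes to 1.6 kcal/mol; at ωB97M-V/def2-TZVP the calculation gives 1.8 kcal/mol, a gap of 0.2 kcal/mol, inside the margin.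

How often such an estimate holds was counted on some computed cases of the class; for further cases it may hold less often.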